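`N[C:9]1=[CH:3]CN(O)[CH:8]=[CH:1]1`

One new bond has to be made, C8-C3, and no bond of the reactant has to be broken. In `N[C:9]1=[CH:3]CN(O)[CH:8]=[CH:1]1` the ring as drawn has six members. C9 bears the amino group and is drawn with a double bond to C3 and a single bond to C1. C1 in turn is drawn with a double bond to C8, which is attached to the nitrogen that carries the hydroxyl group. C3, C9, C1 and C8 are thus a chain of four carbon atoms with two double bonds, and C3 and C8 are its ends. When C8-C3 closes, C9-C3 drops to a single bond, C8-C1 drops to a single bond, and C9-C1 rises to a double bond. The product `N[C:9]1=[CH:1][CH:8]2N(O)C[CH:3]12` holds two fused four-membered rings that share the new bond: one made of four carbon atoms, the other containing the nitrogen and the methylene group. At the saddle point the reacting atoms C3, C9, C1 and C8 form a ring of four atoms.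

The saddle point and the minima on both sides were optimised at a single level, and each further level enters as a single point on these geometries. On conventions, the level is B3LYP-D3(BJ)/def2-SVP in the gas phase and the energies are given in electronic energy, unless something else is named; a barrier is counted from the minimum at the reactant end of the path. How high is the barrier of this ring closure? By how much does the number differ when another level is chosen? What does the dispersion term contribute?

The dispersion term comes first: at B3LYP-D3(BJ)/def2-SVP, in electronic energy, the D3(BJ) dispersion term moves the barrier, counted from the minimum at the reactant end of the path, by 0.1 kcal/mol, which counts as about the same. Then the two levels with the triple-zeta basis set are taken in turn. For one of them, in electronic energy in the gas phase, the change from B3LYP-D3(BJ)/def2-SVP to M06-2X/def2-TZVP//B3LYP-D3(BJ)/def2-SVP raises the barrier, counted from the minimum at the reactant end of the path, by 2.6 kcal/mol. For the other, in electronic energy in the gas phase, the change from B3LYP-D3(BJ)/def2-SVP to ωB97M-V/def2-TZVP//B3LYP-D3(BJ)/def2-SVP moves the barrier, counted from the minimum at the reactant end of the path, by 0.9 kcal/mol, which counts as about the same.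

With the shifts stated, the barriers themselves can be set side by side in the same order of levels: the barrier in electronic energy above the minimum at the reactant end of the path in the gas phase, always with the saddle point and the minima on both sides as optimised at B3LYP-D3(BJ)/def2-SVP, comes to 67.1 kcal/mol at B3LYP-D3(BJ)/def2-SVP, 67.0 kcal/mol at B3LYP/def2-SVP, 69.6 kcal/mol at M06-2X/def2-TZVP and 67.9 kcal/mol at ωB97M-V/def2-TZVP.

The remaining question is where the bicyclic product lies relative to the reactant. At the geometry's own level the calculation finds a reaction energy of 35.8 kcal/mol in electronic energy between the minima at the two ends of the path at B3LYP-D3(BJ)/def2-SVP in the gas phase. Leaving out the dispersion term yields a reaction energy of 35.2 kcal/mol in electronic energy between the minima at the two ends of the path at B3LYP/def2-SVP//B3LYP-D3(BJ)/def2-SVP in the gas phase. The next single point comes out as a reaction energy of 32.2 kcal/mol in electronic energy between the minima at the two ends of the path at M06-2X/def2-TZVP//B3LYP-D3(BJ)/def2-SVP in the gas phase. The final single point has a reaction energy of 30.1 kcal/mol in electronic energy between the minima at the two ends of the path at ωB97M-V/def2-TZVP//B3LYP-D3(BJ)/def2-SVP in the gas phase.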